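In `C/[CH:7]=[N+:1](/C)[O-:5].CC/[CH:6]=[N:9]/C>>CC[C@H:6]1[C@@H:7](C)[N:1](C)[O:5][N:9]1C` two bonds have to be made, C7-C6 and O5-N9. Each joins an atom of one molecule to an atom of the other: C7 is the nitrone carbon that bears a methyl group, C6 the imine carbon that bears an ethyl group, O5 the nitrone oxygen and N9 the imine nitrogen. C7-N1 drops to a single bond, and C6-N9 drops to a single bond. N1 carries a formal positive charge and O5 a formal negative charge on the left side of the arrow; on the right side both are neutral. The product `CC[C@H]1[C@@H](C)N(C)ON1C` holds a five-membered ring of two carbons, two nitrogens and one oxygen. The step drawn here, read from left to right, is a 1,3-dipolar cycloaddition of a nitrone to an imine. This way round is one of two ways in which these two partners could add; calculation alone does not settle which way such partners take in an experiment. The transition state on this path has the exo shape.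

How high is the barrier of this step? From which point is it counted, and how far does the number move with the method? The number quoted first uses this setting: the setting, unless another is named: electronic energy, ωB97M-V/def2-TZVP//B3LYP-D3(BJ)/def2-SVP, the gas phase, with a barrier measured from the separated molecules. For this saddle point the calculation gives a 31.8 kcal/mol barrier at ωB97M-V/def2-TZVP//B3LYP-D3(BJ)/def2-SVP in the gas phase, in electronic energy, above the separated molecules.

The path also has a minimum at its reactant end, the complex of the two partners, and that minimum is a starting point of its own. The same saddle point carries a 36.2 kcal/mol barrier at ωB97M-V/def2-TZVP//B3LYP-D3(BJ)/def2-SVP in the gas phase, in electronic energy, above the complex of the two partners. The two zeros also stand apart at the level of the geometries: counted from the complex of the two partners the barrier in electronic energy at B3LYP-D3(BJ)/def2-SVP in the gas phase is 6.6 kcal/mol higher than counted from the separated molecules. Keep basis-set superposition in mind: with a double-zeta basis, partners that sit close use each other's basis functions, so the complex and the saddle point both come out a few kcal/mol too low relative to the separated molecules.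

What happens when the structures stay and the method changes? The saddle point and the minima remain as optimised, and only the energy evaluation differs. On the geometries optimised at B3LYP-D3(BJ)/def2-SVP, the saddle point's and those of the minima on both sides, the barrier in electronic energy above the separated molecules in the gas phase comes to 25.2 kcal/mol at B3LYP-D3(BJ)/def2-SVP, 31.3 kcal/mol at B3LYP-D3(BJ)/def2-TZVP, 31.3 kcal/mol at M06-2X/6-311+G(d,p), 33.6 kcal/mol at M06-2X/def2-TZVP and 31.8 kcal/mol at ωB97M-V/def2-TZVP. Against the geometry's own level, in electronic energy in the gas phase, the change from B3LYP-D3(BJ)/def2-SVP to B3LYP-D3(BJ)/def2-TZVP//B3LYP-D3(BJ)/def2-SVP raises the barrier, counted from the separated molecules, by 6.1 kcal/mol. The next method gives a shift of its own: in electronic energy in the gas phase, the change from B3LYP-D3(BJ)/def2-SVP to M06-2X/6-311+G(d,p)//B3LYP-D3(BJ)/def2-SVP raises the barrier, counted from the separated molecules, by 6.1 kcal/mol. In electronic energy in the gas phase, the change from B3LYP-D3(BJ)/def2-SVP to M06-2X/def2-TZVP//B3LYP-D3(BJ)/def2-SVP raises the barrier, counted from the separated molecules, by 8.4 kcal/mol.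

Where does the step lead? The step has a reaction energy of 14.8 kcal/mol at B3LYP-D3(BJ)/def2-SVP in the gas phase, in electronic energy, between the minima at the two ends of the path. The step has a reaction energy of 9.3 kcal/mol at ωB97M-V/def2-TZVP//B3LYP-D3(BJ)/def2-SVP in the gas phase, in electronic energy, between the minima at the two ends of the path.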